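`CC(=O)OC[N+:4](=[CH2:6])[CH-:2]/[CH:1]=[CH:9]/C>>CC(=O)OC[N:4]1[CH2:6][C@@H:9](C)[CH:1]=[CH:2]1`

`C/[CH:9]=[CH:1]/[CH-:2][N+:4](c1ccc(C#N)cc1)=[CH2:6]>>C[C@H:9]1[CH2:6][N:4](c2ccc(C#N)cc2)[CH:2]=[CH:1]1`

Read from left to right, both reactions drawn here are of one class: each is a 1,5-electrocyclisation of a C-vinyl azomethine ylide.

The single change between the two structures is the group on N4: the acetoxymethyl member carries an acetoxymethyl group there, the 4-cyanophenyl member a 4-cyanophenyl group. Everything else is drawn alike. Each reactant has an open chain of five heavy atoms, C6, N4, C2, C1 and C9, with a methyl on C9. N4 has the formal plus charge and a double bond to the methylene carbon C6. C2 has the formal minus charge and is joined to N4 and C1. C1 and C9 share the vinyl double bond. One bond forms, C6-C9, which closes the chain into a ring, and no bond breaks as drawn. C2-C1 rises to a double bond. N4-C6 drops to a single bond, and so does C1-C9. Position of the changed group: on N4, directly bonded to C6, the carbon that takes up the new bond at the methylene end. In the acetoxymethyl group, a methylene joins N4 to the acetate oxygen. In the 4-cyanophenyl group, a ring carbon is bonded to N4, with the cyano group at the opposite ring position. Each product is a neutral five-membered ring of N4, C6, C9, C1 and C2, with C9 a stereocentre carrying the methyl.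

The barriers are given in electronic energy, all of them at B3LYP-D3(BJ)/def2-SVP; at 1.0 kcal/mol or less a gap counts as too close to call; the two barriers have the same kind of zero: the reactant at its lowest located minimum; no structure is optimised anew in the solvent model: the geometries are the gas-phase ones.

The barriers in the gas phase are 9.3 kcal/mol for the acetoxymethyl member and 8.4 kcal/mol for the 4-cyanophenyl member: the two lie 0.9 kcal/mol apart, too close to call.

The acetoxymethyl member's barrier stands at 9.4 kcal/mol and the 4-cyanophenyl member's at 8.3 kcal/mol in a conductor-like polarizable continuum model of toluene; between the two lies a gap of 1.1 kcal/mol, the 4-cyanophenyl member being the lower.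

Set against the gas phase, the conductor-like model of toluene moves the acetoxymethyl member's barrier by +0.1 kcal/mol and the 4-cyanophenyl member's by -0.1 kcal/mol; the gap between the two, counted as the 4-cyanophenyl member's barrier less the acetoxymethyl member's, changes from -0.9 kcal/mol to -1.1 kcal/mol, by 0.2 kcal/mol.

Among 169 counted pairs that 127 reactions of the class form, the sizes of the moves have these medians: 0.1 kcal/mol for a barrier, 0.2 kcal/mol for a gap; for eight of ten gaps the move is 0.4 kcal/mol or less; of the 86 pairs whose gap is called in the gas phase, the order in the conductor-like model of toluene is the same in 76, the reverse in none and too close to call in 10; this pair is one of those counted.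

For a further pair of this class, carry the gap over from the gas phase to the conductor-like model of toluene unchanged and allow 0.4 kcal/mol, which covers eight cases of ten; a single barrier moves no further here than a gap: 0.1 kcal/mol in the median against 0.2 kcal/mol; the 0.4 kcal/mol comes from the spread of the gaps' moves and says nothing of the error of the continuum model.

For this pair the gap's move is 0.2 kcal/mol: within the 0.4 kcal/mol that covers eight cases of ten; and an order that cannot be called in the gas phase is called in the conductor-like model of toluene: the lower barrier is the 4-cyanophenyl member's.

How often such an estimate holds was counted on some computed cases of the class; for further cases it may hold less often.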